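Student: How does this step run, and how high is its barrier: `C[C:6](=O)[C@@H:2](O)/[C:8](C)=[CH:1]\C>>C[C:6](=O)[C@H:1](C)/[C:8](C)=[CH:2]\O`?

Tutor: Let us begin with what the drawing tells us. C2 carries a hydroxyl group and is joined to C6, the carbonyl carbon of the acetyl group. C2 is also joined to C8, and C8 bears a methyl group and a double bond to C1. C1 bears a methyl group of its own. On the right-hand side the acetyl group sits on C1, and the hydroxyl group stays on C2. So C6-C1 forms and C2-C6 breaks. C2-C8 rises to a double bond, while C8-C1 drops to a single bond. The acetyl group has moved from one end of the three-carbon unit C2, C8, C1 to the other.

What would one expect from the structures alone? The forecaster pictured C6 crossing the allyl unit through a bridged geometry with both partial bonds long. It expected that crossing to cost energy, and it reasoned that the methyl, hydroxyl and acetyl groups would offset part of that cost. The forecaster reasoned that C2, with its hydroxyl group, would be the better carbon to leave electron-poor or radical-like. It concluded that C2-C6 should change before C6-C1 along the path. The forecaster judged that the step should be close to thermoneutral or mildly downhill, and it concluded that the transition state would sit near the middle of the path. It expected one continuous stage with no intermediate on the way.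

Now for the calculation. Energies are given in electronic energy at B3LYP-D3(BJ)/def2-SVP in the gas phase, unless something else is named, and a barrier is counted from the minimum at the reactant end of the path. The bond orders are of Wiberg's kind, in the IAO basis. Watch the two bonds that carry the acetyl group across, C6-C1 and C2-C6. At 50% of the stretch of the path in which the bonds change the electronic energy at B3LYP-D3(BJ)/def2-SVP in the gas phase is 55.7 kcal/mol above the minimum at the reactant end of the path, with C6-C1 at 2.10 Å (bond order 0.40), C2-C6 at 2.05 Å (0.43).

Where does the transition state lie? The transition state comes at 52% of the stretch of the path in which the bonds change. On the position of the saddle point, the blind forecast that the transition state would be central holds: judged by how far the bond changes have come, the transition state is central.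

How high is the climb? The climb comes out as a 55.8 kcal/mol barrier in electronic energy above the minimum at the reactant end of the path at B3LYP-D3(BJ)/def2-SVP in the gas phase. Beside it stands a 59.8 kcal/mol barrier in electronic energy above the minimum at the reactant end of the path at ωB97M-V/def2-TZVP//B3LYP-D3(BJ)/def2-SVP in the gas phase. The blind forecast of 38.0 kcal/mol for the barrier in electronic energy above the minimum at the reactant end of the path at B3LYP-D3(BJ)/def2-SVP in the gas phase lies 17.8 kcal/mol under the calculated value.

And how do the two bonds C2-C6 and C6-C1 change along the path? C2-C6 reaches half of its change at 47% of the stretch of the path in which the bonds change, and C6-C1 reaches half of its change at 57% of that stretch. At the transition state, C2-C6 is further along than C6-C1. As for the sequence, the blind forecast that C2-C6 would change before C6-C1 along the path has the numbers leaning in its favour: they put C2-C6 ahead, though not by enough on every measure for a firm call. The forecast that the path would run in one stage holds: the path runs in one stage.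

Take one more look at C6-C1 and C2-C6. At 97% of the stretch of the path in which the bonds change the electronic energy at B3LYP-D3(BJ)/def2-SVP in the gas phase is 16.5 kcal/mol above the minimum at the reactant end of the path, with C6-C1 at 1.59 Å (bond order 0.92), C2-C6 at 2.46 Å (0.08). The point at 97% of that stretch is not the path's end: its energy stands 23.2 kcal/mol above the minimum at the product end of the path. The calculation gives a reaction energy of -6.7 kcal/mol in electronic energy between the minima at the two ends of the path at B3LYP-D3(BJ)/def2-SVP in the gas phase.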